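The reactant `C/[CH:4]=[C:2](C)\[C:5](N)=[C:1](/N)O` is a chain of four carbon atoms with two double bonds. C1 carries an amino group and a hydroxyl group, C5 an amino group, C2 a methyl group, and C4 a methyl group and a hydrogen. C1 and C4 are the two outer atoms of that chain.

Which bonds can change? In channel 2, `C/[CH:4]=[C:2](C)\[C:5](N)=[C:1](/N)O>>C[C@H:4]1[C@@:1](N)(O)[C:5](N)=[C:2]1C`, C1-C4 forms and a ring of four atoms closes; C1-C5 drops to a single bond, C5-C2 rises to a double bond, and C2-C4 drops to a single bond. Channel 3 changes the same four bonds and gives `CC1=C(N)C(N)(O)C1C`, the same ring drawn without stereo marks, while the product of channel 2 is drawn with both ring stereocentres assigned. The two channels thus make and break the same bonds, and the unmarked drawing, which could stand for either diastereomer, does not tell whether their products differ. The reactant is achiral, so the reaction gives both enantiomers, and the hand drawn cannot explain any gap between the numbers of the two channels. Channel 1, `C/C=[C:2](C)\[C:5](=[C:1](/N)O)[NH2:7]>>C/C=[C:2](/C)[C:1](N)(O)[C-:5]=[NH2+:7]`, is of another kind. There C1-C2 forms and C5-C2 breaks, the reacting atoms make a ring of three, and in the product C5 is drawn with a negative charge next to a positively charged N7.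

How long is the new bond at each saddle point, and what share of its change has it made? A word on the measure: by bond order is meant the Wiberg bond order in the IAO basis, at B3LYP-D3(BJ)/def2-SVP on the data set's geometries.

The ring closure of channel 2 shows C1-C4 at 2.29 Å at the transition state of channel 2, and C1-C4 has made 42% of its change in bond order.

Its twin shows C1-C4 at 2.27 Å at the transition state of channel 3, and C1-C4 has made 42% of its change in bond order.

In channel 1 two bonds to C2 are in question. The saddle point has lengths of 1.83 Å for C1-C2 and 1.83 Å for C5-C2 at the transition state of channel 1. On their shares: C1-C2 has made 55% of its change in bond order, and C5-C2 has made 51% of its change in bond order. The calculation finds that C1-C2 and C5-C2 are about equally far along at the transition state of channel 1.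

Where does each saddle point stand between its two sides? By the calculation, the transition state is central in all three channels.

How high are the three barriers? For what comes now, energies are given in electronic energy at B3LYP-D3/TZVP in the gas phase, unless something else is named, and a barrier is counted from the reactant as the data set optimised it on its own. The energies are the RGD1 data set's own, at B3LYP-D3/TZVP; the set assigned each saddle point to its reaction with a trained classifier and reports no path followed from any of them at a DFT level; bond orders and charges are ours, at B3LYP-D3(BJ)/def2-SVP on the data set's geometries.

The calculation gives, in rising order of the barrier in electronic energy at B3LYP-D3/TZVP in the gas phase (above the reactant as the data set optimised it on its own): channel 3, 40.5 kcal/mol; channel 2, 41.7 kcal/mol; channel 1, 65.8 kcal/mol.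

What does each product cost? The calculation gives, in rising order of the reaction energy in electronic energy at B3LYP-D3/TZVP in the gas phase (between the molecules of the two sides, each as the data set optimised it on its own): channel 2, 8.7 kcal/mol; channel 3, 10.0 kcal/mol; channel 1, 37.2 kcal/mol.

Does the reaction energy go along with the barrier here?

Among the three channels, in two of the three pairs that differ in both, the lower barrier in electronic energy at B3LYP-D3/TZVP in the gas phase goes with the lower reaction energy, in the other one with the higher: the two do not go one way together.

Now the gaps between the channels. For the shift against the ring closure, the calculation finds that the barrier in electronic energy at B3LYP-D3/TZVP in the gas phase (above the reactant as the data set optimised it on its own) of channel 3 lies 25.3 kcal/mol below that of channel 1.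

What separates the two ring closures? By the calculation, the barrier in electronic energy at B3LYP-D3/TZVP in the gas phase (above the reactant as the data set optimised it on its own) of channel 3 lies 1.2 kcal/mol below that of channel 2; this ranks two saddle points that the data set holds from this reactant, but does not show that one product is favoured over another, since the drawings do not tell whether the products differ.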